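From `C1CC([C@H:8]2[c:1]3[cH:10][cH:2][cH:7][cH:9][c:6]3[CH2:3]2)C1>>C1CC(/[CH:8]=[c:1]2\[cH:10][cH:2][cH:7][cH:9][c:6]2=[CH2:3])C1`, one bond has to break, C3-C8, and no bond forms between atoms that start apart; the other bonds involved, C3-C6, C1-C8, C1-C6, C6-C9, C7-C9 and C2-C10, stay in place and change order (for the last four, which the SMILES writes as aromatic on both sides, this means their computed order). As drawn, from left to right, this step is an electrocyclic ring opening of a cyclobutene.

Note to self, get the skeleton straight. The reactant, `[cH:7]1[cH:2][cH:10][c:1]2[c:6]([cH:9]1)[CH2:3][C@H:8]2C1CCC1`, is a benzene ring with a four-membered ring fused onto it. The six aromatic carbons run C1, C10, C2, C7, C9, C6, and the shared edge is C1-C6. The four-membered ring is C1, C6, C3, C8: two aromatic carbons plus two saturated ones. C3 is a methylene carbon with two hydrogens, bonded to C6 and C8. C8 is a stereocentre as drawn and carries one hydrogen and a cyclobutyl group, besides its ring bonds to C1 and C3. That cyclobutyl group is a second four-membered ring, and none of its bonds changes; it stays a substituent on C8. C1 and C6 carry no hydrogen, while C10, C2, C7 and C9 carry one each.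

Now the changes. C3-C8 breaks, which opens the fused four-membered ring. C3-C6 rises to a double bond, and so does C1-C8. Inside the six-membered ring, C1-C6 and C6-C9 each drop to a single bond, while C7-C9 and C2-C10 each rise to a double bond. That gives `[CH2:3]=[c:6]1[cH:9][cH:7][cH:2][cH:10]/[c:1]1=[CH:8]\C1CCC1`: the six-membered ring stays closed but is no longer a benzene ring, and two exocyclic double bonds stand on neighbouring ring carbons. C3 is now a terminal methylene, and C8 keeps its hydrogen and cyclobutyl group but is no longer a stereocentre. As drawn, the cyclobutyl group stands on the same side of C1-C8 as C10, opposite C6.

B3LYP-D3(BJ)/def2-SVP for energies, geometries and harmonic frequencies alike, an ideal gas at 298.15 K and 1 atm; in this class one molecule passes through the saddle point, and barriers count from the reactant at its lowest located minimum. The Gibbs free energy of activation is the electronic barrier plus the changes in zero-point energy and thermal enthalpy, plus the entropy term, which is minus the temperature times the change in entropy. In electronic energy 39.8 kcal/mol, in free energy 36.8 kcal/mol: this reaction's correction comes to -3.0 kcal/mol. By itself the entropy term is -0.8 kcal/mol: on one molecule's way to the saddle point, translation and nearly all rotation stay as they were. In the 208 reactions counted for this class the median correction is -1.8 kcal/mol, four in five from -2.5 kcal/mol to -1.3 kcal/mol; here it lies under that range. For a further reaction of the class: its electronic barrier less 1.8 kcal/mol, margin 0.7 kcal/mol: enough in at least four of five counted reactions. For this reaction the median correction gives 38.0 kcal/mol, the computed barrier 36.8 kcal/mol: a gap of 1.2 kcal/mol, outside the margin.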